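`Cc1cn(-c2ccc(C(N)=O)cc2)c2c1[C:1](=[O:7])CC(C)(C)C2.[IrH+:5]<-1<-2<-3<-4<-5([N:4](S(=O)(C)=O)CC[NH2:6]5)<-[cH]5[cH]4[cH]3[cH-]2[cH]51`

The organic partner is a ketone: carbonyl carbon C1, double-bonded to O7, sits in a ring fused to a pyrrole and is bonded directly to a pyrrole carbon. That ring also holds a carbon with two methyl groups, and the pyrrole nitrogen carries a benzene ring bearing a primary amide. Its companion is an iridium hydride, and the step reads `Cc1cn(-c2ccc(C(N)=O)cc2)c2c1[C:1](=[O:7])CC(C)(C)C2.[IrH+:5]<-1<-2<-3<-4<-5([N:4](S(=O)(C)=O)CC[NH2:6]5)<-[cH]5[cH]4[cH]3[cH-]2[cH]51>>Cc1cn(-c2ccc(C(N)=O)cc2)c2c1[C@@H:1]([OH:7])CC(C)(C)C2.[Ir+:5]<-1<-2<-3<-45(<-[cH-]6[cH]1[cH]2[cH]3[cH]46)[N:4](CC[NH:6]5)S(=O)(C)=O`. OrbMol v2 (a neural network potential) supplied energies and geometries. The two drawn molecules form a single complex at the start and at the end. Now look at the metal partner. The ligands of Ir5 at the start include cyclopentadienyl and a mesylated ethylenediamine. N4 carries the methanesulfonyl group, N6 carries H6, an ethylene bridge joins the two nitrogens, and H5 sits directly on Ir5. The charges drawn on the metal and on its ring cancel, and the complex is neutral. The step is a transfer of two hydrogens, one from iridium and one from nitrogen, to a carbonyl group. As drawn, C1-H5 and O7-H6 form, and Ir5-H5 and N6-H6 break. The product is a secondary alcohol with a drawn stereocentre at C1, and the metal keeps both nitrogens and its ring ligand. The drawing still leaves some things open. Which arrangement of the partners gives the new centre at C1? The aromatic ring on C1 points away from the ring ligand of Ir5, and the opposite arrangement was not computed. Do the two hydrogens travel in step? The hydride still bridges metal and carbon at the saddle point, nearer to carbon, while the proton is on the move. In the starting form Ir5-H5 is 1.58 Å, at the top of the barrier 1.79 Å, and N6-H6 moves from 1.02 Å in the starting form to 1.31 Å at the top of the barrier. C1-H5 goes from 1.26 Å at the top of the barrier to 1.10 Å in the final form. O7-H6 is 0.96 Å in the final form. The saddle-point length of O7-H6 is left out, as the method fixes it less well. How straight is the path of each hydrogen? The angle Ir5-H5-C1 is 153° at the top of the barrier, and the angle N6-H6-O7 measures 165° at the top of the barrier. What happens to the link between carbon and oxygen in the carbonyl? In the starting form O7-C1 is 1.23 Å, at the top of the barrier 1.33 Å, in the final form 1.42 Å. And what becomes of the metal's hold on its nitrogens? Ir5-N6 is 2.14 Å in the starting form, 2.08 Å at the top of the barrier and 1.91 Å in the final form, and Ir5-N4 comes to 2.07 Å at the top of the barrier, against 2.12 Å in the starting form and 2.05 Å in the final form. That leaves the energies: what does the climb cost, and where does the step end? OrbMol v2 was fitted to ωB97M-V/def2-TZVPD; a small network taught at that level on like steps corrected the electronic energies. Zero-point energy is missing from the electronic energies, while a hydrogen moves in this step. Barriers count from the starting minimum, in gas-phase electronic energy. This step carries an activation barrier of 33.1 kcal/mol. One arrangement and conformer of the partners was followed, and a lower one may exist. The step ends 22.2 kcal/mol above its start, leaving a return barrier of 10.9 kcal/mol.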